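You asked how high the barrier of this step is, and which number deserves that name: `FC(F)(F)[C:9]1=[C:5](Br)[C@@H:8]2CC[C@H:4]1[C:6]2=[O:2]>>[O+:2]#[C-:6].FC(F)(F)[C:9]1=[CH:4]CC[CH:8]=[C:5]1Br`?

Let us start with the drawing. The carbonyl carbon C6, double-bonded to O2, is a one-atom bridge between C4 and C8. C5 carries the bromine and is bonded to C8, while C9 carries the trifluoromethyl group and is bonded to C4. C5 and C9 share the double bond of the reactant, and a two-carbon chain also links C4 to C8.

As drawn, from left to right, this step is a cheletropic loss of carbon monoxide from a cyclic ketone to a diene.

Both C8-C6 and C4-C6 break, and C6 leaves with O2. C8-C5 and C9-C4 each rise to a double bond, C6-O2 rises to a triple bond, and C5-C9 drops to a single bond. What remains is a six-membered carbon ring.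

From these structures one would expect an easy loss. The forecaster reasoned that the compressed angles at C6 and the bridgeheads would relax. The forecaster thought that the alkene already present would allow one concerted motion. The forecaster judged that the bromine and the trifluoromethyl group would shift the barrier only slightly. For the whole step, the forecaster argued that the strong triple bond of carbon monoxide and the relaxed angles would outweigh the two lost carbon-carbon single bonds, so the step should run downhill.

Now we need a convention for the numbers. Barriers are counted from the reactant at its lowest located minimum; unless something else is named they are given in electronic energy, in the gas phase, at ωB97M-V/def2-TZVP//B3LYP-D3(BJ)/def2-SVP.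

For this saddle point the calculation arrives at a barrier of 37.3 kcal/mol in electronic energy above the reactant at its lowest located minimum at ωB97M-V/def2-TZVP//B3LYP-D3(BJ)/def2-SVP in the gas phase.

The blind forecast of 30.0 kcal/mol for the barrier in electronic energy above the reactant at its lowest located minimum at ωB97M-V/def2-TZVP//B3LYP-D3(BJ)/def2-SVP in the gas phase came out 7.3 kcal/mol too low.

The same geometries can also be taken to other levels of theory. Side by side, the barrier in electronic energy above the reactant at its lowest located minimum in the gas phase, always with the saddle point and the minima on both sides as optimised at B3LYP-D3(BJ)/def2-SVP, comes to 34.8 kcal/mol at B3LYP-D3(BJ)/def2-SVP, 31.7 kcal/mol at B3LYP-D3(BJ)/def2-TZVP, 34.5 kcal/mol at M06-2X/def2-TZVP, 42.5 kcal/mol at ωB97X-D/def2-SVP and 37.3 kcal/mol at ωB97M-V/def2-TZVP.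

Now set each one against the level that supplied the geometries, one at a time. In electronic energy in the gas phase, the change from B3LYP-D3(BJ)/def2-SVP to B3LYP-D3(BJ)/def2-TZVP//B3LYP-D3(BJ)/def2-SVP lowers the barrier, counted from the reactant at its lowest located minimum, by 3.1 kcal/mol. Next, in electronic energy in the gas phase, the change from B3LYP-D3(BJ)/def2-SVP to M06-2X/def2-TZVP//B3LYP-D3(BJ)/def2-SVP moves the barrier, counted from the reactant at its lowest located minimum, by 0.3 kcal/mol, which counts as about the same. The third comparison is this: in electronic energy in the gas phase, the change from B3LYP-D3(BJ)/def2-SVP to ωB97X-D/def2-SVP//B3LYP-D3(BJ)/def2-SVP raises the barrier, counted from the reactant at its lowest located minimum, by 7.7 kcal/mol.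

Where does the step lead? The path ends with a 4.8 kcal/mol reaction energy in electronic energy between the minima at the two ends of the path at ωB97M-V/def2-TZVP//B3LYP-D3(BJ)/def2-SVP in the gas phase. Its two ends also carry a 7.5 kcal/mol reaction energy in electronic energy between the minima at the two ends of the path at B3LYP-D3(BJ)/def2-SVP in the gas phase. Separation of the products gives a 7.2 kcal/mol reaction energy in electronic energy between the separate, relaxed molecules of the two sides at ωB97M-V/def2-TZVP//B3LYP-D3(BJ)/def2-SVP in the gas phase. On the energy of the whole step, the blind forecast of -20.0 kcal/mol for the reaction energy in electronic energy between the separate, relaxed molecules of the two sides at ωB97M-V/def2-TZVP//B3LYP-D3(BJ)/def2-SVP in the gas phase came out 27.2 kcal/mol too low.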